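Bonds to make and break: the step as drawn is `COC(=O)c1cc[c:2]([O:1]/[C:9](C)=[N:4]/C)cc1>>COC(=O)c1cc[c:2]([N:4](C)[C:9](C)=[O:1])cc1`. As drawn, from left to right, this step is a Chapman rearrangement. C2-N4 forms and C2-O1 breaks: one new bond, one lost. The other two changes sit in the three-atom chain O1, C9, N4: O1-C9 rises to a double bond and C9-N4 drops to a single bond.

Now the reactant, `C/[N:4]=[C:9](\C)[O:1][c:2]1ccc(C(=O)OC)cc1`. It is a neutral aryl imidate: a benzene ring carrying two groups on opposite ring positions. One is a methyl ester, attached through its carbonyl carbon to the ring carbon across from C2. The other is the imidate unit on C2 itself. C2 is a ring carbon, bonded to its two ring neighbours and to O1. O1 is a single-bonded bridge between C2 and C9. C9 bears a methyl group, O1 and a double bond to N4. N4 bears a methyl group and C9. Neither O1, C9 nor N4 carries a hydrogen, and no hydrogen shifts in this step. The aryl ring leaves O1 for N4, and the ester group is the same on both sides.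

The product, `COC(=O)c1cc[c:2]([N:4](C)[C:9](C)=[O:1])cc1`, is a neutral isomer of the reactant, a tertiary amide. New in it is the link from the ring at C2 to N4, which now bears the ring, its methyl group and C9, while C9 bears its methyl group, N4 and a double bond to O1, now a terminal carbonyl oxygen.

Geometries from B3LYP-D3(BJ)/def2-SVP; on them electronic energies in the gas phase, barriers from the reactant at its lowest located minimum. This step's barrier reads 37.4 kcal/mol at B3LYP-D3(BJ)/def2-SVP and 37.3 kcal/mol at ωB97M-V/def2-TZVP, a move by -0.1 kcal/mol. Eight of ten of the 102 steps of its class computed alike show a move between -0.8 kcal/mol and +1.2 kcal/mol, with a median of +0.3 kcal/mol: this step lies inside that span. The class's median move, +0.3 kcal/mol, is small: what counts on a next step of this class computed alike is the allowance: the barrier at B3LYP-D3(BJ)/def2-SVP with the median added came within 1.1 kcal/mol of the barrier at ωB97M-V/def2-TZVP in eight of ten or more of these steps. For this step too the sum came within the allowance: 37.7 kcal/mol, 0.4 kcal/mol from its barrier at ωB97M-V/def2-TZVP.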